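`CN=[C:4]=[N:3]C.N#Cc1cccc([C:5](=[O:7])[OH:1])c1>>C/N=[C:4](/[NH:3]C)[O:7][C:5](c1cccc(C#N)c1)=[O:1]`

`CN=[C:4]=[N:3]C.Fc1ccc([C:5](=[O:7])[OH:1])cc1>>C/N=[C:4](/[NH:3]C)[O:7][C:5](c1ccc(F)cc1)=[O:1]`

As drawn, from left to right, either reaction is an addition of a carboxylic acid to a carbodiimide over a ring of six, giving the O-acylisourea.

Both reactions start from the same carbodiimide, dimethylcarbodiimide: central carbon C4, double-bonded to N3 and to a second, unlabelled nitrogen, with one methyl group on each nitrogen. The reacting end of the acid is the same too: C5 is double-bonded to O7 and single-bonded to O1, and H1 sits on O1. Bond changes, for both: the O1-H1 bond breaks, the N3-H1 bond forms, and the C4-O7 bond forms. Drawn orders change as well: C5-O1 rises to a double bond, O7-C5 drops to a single bond, and N3-C4 drops to a single bond.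

The one thing that differs is the aryl ring on C5. The 3-cyanophenyl member has a cyano group meta to the ring carbon bonded to C5; the 4-fluorophenyl member has a fluorine para to that carbon. Placement, worth keeping straight: the ring stands directly on C5, which gains and loses no bond, and C5 is next to O1 and O7, which do. The cyano group and the fluorine are further off, out on the ring.

Products of the 3-cyanophenyl member and the 4-fluorophenyl member: O7 bridges C5 and C4. C5 keeps its ring and carries O1 as its carbonyl oxygen, C4 stays double-bonded to the unlabelled nitrogen, and N3 carries its methyl group and the former H1.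

All barriers here are electronic energies in the gas phase; the two barriers have the same kind of zero: the separated molecules; at 1.0 kcal/mol or less a gap counts as too close to call; one set of geometries, from B3LYP-D3(BJ)/def2-SVP, serves both levels.

For the 3-cyanophenyl member the barrier at M06-2X/def2-TZVP is 5.5 kcal/mol, for the 4-fluorophenyl member it is 7.1 kcal/mol; the gap is 1.6 kcal/mol, and the lower barrier is the 3-cyanophenyl member's.

The 3-cyanophenyl member's barrier stands at 3.8 kcal/mol and the 4-fluorophenyl member's at 5.6 kcal/mol at ωB97M-V/def2-TZVP, a gap of 1.8 kcal/mol with the 3-cyanophenyl member as the lower.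

The 3-cyanophenyl member's barrier moves by -1.7 kcal/mol from M06-2X/def2-TZVP to ωB97M-V/def2-TZVP, the 4-fluorophenyl member's by -1.5 kcal/mol; the gap, the 4-fluorophenyl member's barrier less the 3-cyanophenyl member's, goes from +1.6 kcal/mol to +1.8 kcal/mol: a move of 0.2 kcal/mol.

With 37 pairs of 37 reactions of this class counted, barriers move by 1.5 kcal/mol in the median, gaps by 0.2 kcal/mol, each taken without its sign; in eight of ten pairs the gap moves by 0.3 kcal/mol at most; where the gap is called at M06-2X/def2-TZVP, in 19 pairs, the order holds at ωB97M-V/def2-TZVP in 19, turns in none and is too close to call in none; this pair is among those counted.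

For a further pair of this class, the gap at ωB97M-V/def2-TZVP is usually found within 0.3 kcal/mol of the gap at M06-2X/def2-TZVP; the barriers themselves move at least twice as far: 1.5 kcal/mol in the median against 0.2 kcal/mol; how true either level is lies outside these numbers.

This pair's own move of the gap, 0.2 kcal/mol, lies within the 0.3 kcal/mol that covers eight cases of ten; the pair's order holds: the 3-cyanophenyl member has the lower barrier at M06-2X/def2-TZVP and at ωB97M-V/def2-TZVP.

How often such an estimate holds was counted on some computed cases of the class; for further cases it may hold less often.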